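`CC(=O)[CH:7]=[N+:6]=[N-:1].FC(F)(F)[C:3]#[CH:9]`

In the diazo reactant, diazoacetone, C7 carries an acetyl group and one hydrogen and is bonded to N6, which bears a formal positive charge, while the terminal nitrogen N1 bears a formal negative charge. In the alkyne, trifluoropropyne, C3 carries a trifluoromethyl group and C9 carries one hydrogen. The step as drawn is `CC(=O)[CH:7]=[N+:6]=[N-:1].FC(F)(F)[C:3]#[CH:9]>>CC(=O)[C@@H:7]1[N:6]=[N:1][CH:9]=[C:3]1C(F)(F)F`.

As drawn, from left to right, this step is a 1,3-dipolar cycloaddition of a diazo compound to an alkyne.

The left side holds two separate molecules, and the right side holds one neutral molecule with a five-membered ring made up of C7, N6, N1, C9 and C3. Two bonds form: C7-C3 and N1-C9. The diazo carbon thus joins the alkyne carbon that bears the trifluoromethyl group, and the terminal nitrogen joins the alkyne carbon that bears the hydrogen. The drawing shows no atom pair that loses its bond entirely. C7-N6 drops to a single bond. C3-C9, a triple bond in the alkyne, is a double bond in the ring. The formal charges on N6 and N1 are gone from the product. In the ring, C7 is a stereocentre bearing the acetyl group, a hydrogen, N6 and C3, and the product is drawn as one enantiomer.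

Each reaction energy is taken between the separate, relaxed molecules of the two sides; electronic energies in the gas phase are used throughout; the two levels differ in how the energy is computed, not in the structures: the geometries are those of B3LYP-D3(BJ)/def2-SVP. At B3LYP/def2-SVP this step's reaction energy is -43.4 kcal/mol; at B3LYP-D3(BJ)/def2-SVP it is -50.3 kcal/mol; the shift is -6.9 kcal/mol. For this class (479 counted steps), shifts run from -9.5 kcal/mol to -5.5 kcal/mol in eight cases of ten, with a median of -7.3 kcal/mol; this step, one of those counted, lies inside that span. Given a further step of the class, the class's rule gives that step's reaction energy at B3LYP-D3(BJ)/def2-SVP as the one at B3LYP/def2-SVP less 7.3 kcal/mol, usually to within 2.2 kcal/mol, that span's farthest reach from its median; the margin is on the shift between the two levels alone, not on how accurate either level is. Worked on this step, -43.4 kcal/mol less 7.3 kcal/mol makes -50.7 kcal/mol; at B3LYP-D3(BJ)/def2-SVP the calculation gives -50.3 kcal/mol, a gap of 0.4 kcal/mol, inside the margin.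

How often such an estimate holds was counted on some computed cases of the class; for further cases it may hold less often.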